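The bonds to be made and broken are read from the labels of `[H]/N=C1/[C@@H]2C[CH2:4][C@@H:2]2[O:6]1>>[H]/N=C1/[C@H](C[CH3:4])[C-:2]=[O+:6]1`: C4-H2 forms, while C2-H2 and C2-C4 break. The steps of its class are taken from two public data sets and computed anew: those in which the same pattern of bonds between the same elements forms, breaks and changes in order.

The reactant `[H]/N=C1\[O:6][C@H:2]2[CH2:4]C[C@@H]12` is a neutral bicycle: two four-membered rings share one carbon-carbon bond, which runs from C2 to an unlabelled ring-fusion carbon bearing one hydrogen. One of the rings is all carbon and consists of C2, C4, an unlabelled methylene carbon and the ring-fusion carbon. The other consists of C2, O6, an unlabelled imino carbon and the ring-fusion carbon. The imino carbon is bonded to O6 and carries, outside the ring, a double bond to a nitrogen with one hydrogen. C2 bears H2 and has three further bonds, to O6, to C4 and to the ring-fusion carbon. C4 is a methylene carbon; beyond C2 and its two hydrogens, its one further bond goes to the other methylene carbon.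

H2 is the hydrogen that changes partner: it leaves C2 and ends on C4, the carbon that loses its bond to C2. Two bonds at C2 break in the same step, and O6-C2 rises to a double bond. At the saddle point C2, C4 and H2, three of the four named atoms, form a ring, and O6-C2 lies outside it.

In the product `[H]/N=C1\[O+:6]=[C-:2][C@H]1C[CH3:4]` the all-carbon ring is gone: the former ring-fusion carbon bears an ethyl group, whose end carbon C4 is now a methyl carbon holding the former H2. The ring with O6 remains four-membered; C2 in it bears no hydrogen and a formal negative charge, and O6 a formal positive charge.

Barriers from the minimum at the reactant end of the path, in electronic energy, in the gas phase, on geometries optimised at B3LYP-D3(BJ)/def2-SVP. The barrier of this step: 75.7 kcal/mol at M06-2X/def2-TZVP; 75.4 kcal/mol at ωB97M-V/def2-TZVP; the move, -0.3 kcal/mol. Over 223 steps of the class, computed alike, that change has a median of -0.8 kcal/mol; its middle eight tenths run from -2.2 kcal/mol to -0.2 kcal/mol: this step lies inside that span. For a next step of this class computed alike: add the class's median to the barrier at M06-2X/def2-TZVP and allow for 1.4 kcal/mol: in eight of ten or more of these steps the sum lay that near the barrier at ωB97M-V/def2-TZVP. For this step too the sum came within the allowance: 74.9 kcal/mol, 0.5 kcal/mol from its barrier at ωB97M-V/def2-TZVP; without the median added the miss is 0.3 kcal/mol; this step is itself among the 223 steps counted.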